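`C[C:2](=[O:4])/[CH:6]=[C:1](/C(F)(F)F)[CH3:3]>>C/[C:2]([OH:4])=[CH:6]/[C:1](C(F)(F)F)=[CH2:3]`

`CO/[C:1]([CH3:3])=[CH:6]/[C:2](C)=[O:4]>>CO[C:1](=[CH2:3])/[CH:6]=[C:2](/C)[OH:4]`

The two reactions shown share their class: either one, taken from left to right as drawn, is a [1,5] sigmatropic shift of hydrogen from a methyl group, cis to the carbonyl group, to the oxygen of an enone or enal, giving a dienol.

The single change between the two structures is the group on C1: a trifluoromethyl group in the trifluoromethyl member, a methoxy group in the methoxy member. On the left-hand side of each reaction stands an enone with its carbonyl carbon at C2, double-bonded to O4. C2 is joined to C6, C6 is double-bonded to C1, and C1 bears the methyl carbon C3, one of whose hydrogens is named H3. On the right-hand side stands a dienol: O4 carries the former H3 as a hydroxyl group, C3 is a methylene end, and the double bonds lie between C6 and C2 and between C3 and C1. The bond changes are the same in both members. H3-O4 forms and H3-C3 breaks. C3-C1 rises to a double bond, and so does C6-C2. C1-C6 drops to a single bond, and so does C2-O4. On both sides the changed group is bonded directly to C1, an atom whose bonds change. Counted from C1, C3 and C6 are direct neighbours, C2 is one atom further off, and O4 is one beyond that.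

The structures of reactants and products were optimised once, at B3LYP-D3(BJ)/def2-SVP, and both levels use them; the four reaction energies are electronic energies, computed for the gas phase; one definition serves both members: right-hand side less left-hand side, taken between the reactant and the product, each at its lowest located minimum; which member has the lower, that is the more negative, reaction energy is said only for differences above 1.0 kcal/mol.

At B3LYP/def2-SVP, 10.6 kcal/mol is computed as the reaction energy of the trifluoromethyl member, 9.5 kcal/mol as that of the methoxy member: a difference of 1.1 kcal/mol, and the methoxy member lies lower.

Taken at B3LYP-D3(BJ)/def2-SVP, the reaction energy is 10.2 kcal/mol in the trifluoromethyl member's case and 9.4 kcal/mol in the methoxy member's: too close to call, the difference being 0.8 kcal/mol.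

The difference, the methoxy member's reaction energy less the trifluoromethyl member's, is what a formal exchange would cost or give: the methoxy member's reaction forwards together with the trifluoromethyl member's backwards.

Between B3LYP/def2-SVP and B3LYP-D3(BJ)/def2-SVP the shifts in reaction energy are -0.4 kcal/mol for the trifluoromethyl member, -0.1 kcal/mol for the methoxy member; with its sign, the difference is -1.1 kcal/mol before and -0.8 kcal/mol after the change, 0.3 kcal/mol apart.

The count for this class covers 75 pairs built from 67 reactions: the median sizes are 0.4 kcal/mol for the shift of a reaction energy and 0.4 kcal/mol for the change of a difference; in eight pairs out of ten the change stays at 1.0 kcal/mol or less; of 49 pairs with a lower member at B3LYP/def2-SVP, that member is still the lower at B3LYP-D3(BJ)/def2-SVP in 34, the other one in none, and the call is too close in 15; that count includes this pair.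

If the pair is a new one of this class, no correction is applied: the difference at B3LYP/def2-SVP is taken over at B3LYP-D3(BJ)/def2-SVP, and eight times out of ten that misses by 1.0 kcal/mol or less; the lower member stays the lower in 34 of 49 pairs that can be ranked; single reaction energies are shifted no more than differences in this class: 0.4 kcal/mol against 0.4 kcal/mol in the median; what is measured is the change of level, not the error of either level.

This pair: a change of 0.3 kcal/mol in the difference, within the 1.0 kcal/mol that covers eight pairs in ten; the ranking that can be given at B3LYP/def2-SVP, with the methoxy member lower, is too close to call at B3LYP-D3(BJ)/def2-SVP.

How often such an estimate holds was counted on some computed cases of the class; for further cases it may hold less often.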